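`N#C[C@H:4]([OH:3])[CH2:8][NH2:7]`

Student: If a paper quotes a barrier for this fragmentation, how far does that figure depend on the level named beside it?

Tutor: Start with the ring of atoms in which the bonds change. At the saddle point the reacting atoms H7, N7, C8, C4, O3 and H3 form a ring of six. The whole step is `N#C[C@H:4]([OH:3])[CH2:8][NH2:7]>>N#C[CH:4]=[O:3].[H][H].[NH:7]=[CH2:8]`. In the reactant `N#C[C@H:4]([OH:3])[CH2:8][NH2:7]`, C4 carries the cyano group and the hydroxyl group, whose oxygen is O3 and whose hydrogen is H3. C4 is joined to the methylene carbon C8, and C8 bears the amino nitrogen N7 with its hydrogen H7.

Now read round the ring. N7-H7 breaks and O3-H3 breaks, and the two freed hydrogen atoms join: H7-H3 forms, giving `[H][H]`. C8-C4 breaks, so the carbon chain is cut into two fragments. On one side N7-C8 rises to a double bond, which leaves `C=N`. On the other side C4-O3 rises to a double bond, which leaves `N#CC=O`. One molecule has become three.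

The saddle point and the minima on both sides of it were optimised at B3LYP-D3(BJ)/def2-SVP in the gas phase. Every other level below is a single point on those same geometries. Three bonds are given up in this step. How high is the barrier? How do the products stand against the reactant? What does each further level make of both?

Before any energy, a word on convention: unless something else is named, an energy here is an electronic energy at B3LYP-D3(BJ)/def2-SVP in the gas phase, and a barrier is counted from the minimum at the reactant end of the path. For the barrier the calculation finds a barrier in electronic energy above the minimum at the reactant end of the path at B3LYP-D3(BJ)/def2-SVP in the gas phase that comes to 85.3 kcal/mol. For the products it finds a reaction energy of 47.6 kcal/mol in electronic energy between the minima at the two ends of the path at B3LYP-D3(BJ)/def2-SVP in the gas phase.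

Take next the level with the same basis set. There, set against B3LYP-D3(BJ)/def2-SVP, B3LYP/def2-SVP//B3LYP-D3(BJ)/def2-SVP raises the barrier, counted from the minimum at the reactant end of the path, by 1.2 kcal/mol, both in electronic energy in the gas phase. The products come with a reaction energy of 46.5 kcal/mol in electronic energy between the minima at the two ends of the path at B3LYP/def2-SVP//B3LYP-D3(BJ)/def2-SVP in the gas phase.

Then come the two levels with the other basis set. For one of them, set against B3LYP-D3(BJ)/def2-SVP, M06-2X/def2-TZVP//B3LYP-D3(BJ)/def2-SVP raises the barrier, counted from the minimum at the reactant end of the path, by 13.3 kcal/mol, both in electronic energy in the gas phase. Its single points yield a reaction energy of 53.0 kcal/mol in electronic energy between the minima at the two ends of the path at M06-2X/def2-TZVP//B3LYP-D3(BJ)/def2-SVP in the gas phase. For the other, set against B3LYP-D3(BJ)/def2-SVP, ωB97M-V/def2-TZVP//B3LYP-D3(BJ)/def2-SVP raises the barrier, counted from the minimum at the reactant end of the path, by 13.4 kcal/mol, both in electronic energy in the gas phase. Here the computed value is a reaction energy of 51.7 kcal/mol in electronic energy between the minima at the two ends of the path at ωB97M-V/def2-TZVP//B3LYP-D3(BJ)/def2-SVP in the gas phase.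

To answer you with all four barriers side by side: on the geometries optimised at B3LYP-D3(BJ)/def2-SVP, the saddle point's and those of the minima on both sides, the barrier in electronic energy above the minimum at the reactant end of the path in the gas phase comes to 85.3 kcal/mol at B3LYP-D3(BJ)/def2-SVP, 86.5 kcal/mol at B3LYP/def2-SVP, 98.5 kcal/mol at M06-2X/def2-TZVP and 98.7 kcal/mol at ωB97M-V/def2-TZVP.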